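`N#Cc1cccc([C:2](=[O:7])[CH2:5][C:6](=[O:1])[O-:3])c1`

Let me read the structures. The ring carries a cyano group and, in the meta position to it, C2. C2 is a carbonyl carbon: it sits on the ring and holds O7 by a double bond. Next to C2 stands C5, a methylene carbon. Next to C5 stands C6, the carbon of the carboxylate group, which carries O1 and O3. The negative charge is drawn on O3. I write the step down now: `N#Cc1cccc([C:2](=[O:7])[CH2:5][C:6](=[O:1])[O-:3])c1>>N#Cc1cccc([C:2]([O-:7])=[CH2:5])c1.[C:6](=[O:1])=[O:3]`.

On the right I see C6 with O1 and O3 as a separate molecule. C5 is now a methylene end, joined to C2 by a double bond. O7 carries the negative charge there. C2 keeps its bond to the ring. The cyano group is drawn the same on both sides. I read the bonds off these drawings, one at a time. C6-C5 breaks. C5-C2 rises to a double bond. C2-O7 drops to a single bond. O3-C6 rises to a double bond. C6-O1 is drawn double on both sides. That is my map.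

The step drawn here, read from left to right, is a loss of carbon dioxide from a beta-keto carboxylate.

I fix my terms now. Unless something else is named, barriers are counted from the minimum at the reactant end of the path and given in electronic energy, in a conductor-like polarizable continuum model of water, at B3LYP-D3(BJ)/ma-def2-SVP (with p functions on hydrogen); the geometries were optimised in that medium too. The charges are IAO charges and the bond orders are of Wiberg's kind, in the IAO basis.

I commit to the one bond that breaks, and I follow it along the path. The atoms to watch are C6 and C5. At those two atoms, 74% into the stretch of the path in which the bonds change, the electronic energy at B3LYP-D3(BJ)/ma-def2-SVP (with p functions on hydrogen) in a conductor-like polarizable continuum model of water stands at 22.3 kcal/mol above the minimum at the reactant end of the path; C6-C5 is 2.46 Å long (bond order 0.17). Where does the transition state lie as C6-C5 stretches? The transition state comes at 76% of the stretch of the path in which the bonds change. How high is the barrier over C6-C5? The calculation gives a barrier of 22.3 kcal/mol in electronic energy above the minimum at the reactant end of the path at B3LYP-D3(BJ)/ma-def2-SVP (with p functions on hydrogen) in a conductor-like polarizable continuum model of water. Beside it, the same break of C6-C5 comes out with a barrier of 22.2 kcal/mol in electronic energy above the minimum at the reactant end of the path at ωB97M-V/def2-TZVP//B3LYP-D3(BJ)/ma-def2-SVP (with p functions on hydrogen) in a conductor-like polarizable continuum model of water. How far has C6-C5 gone at that saddle point? Early or late is judged here by the bond order: the breaking bond has come 83% of its way at the transition state (early under 40%, late over 60%), which makes it late; the place on the way, in per cent of the stretch, is a second measure. Along the path the bonds change in one stage.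

I stay with C6 and C5 and walk on along the path. Then 98% into the stretch of the path in which the bonds change, the electronic energy at B3LYP-D3(BJ)/ma-def2-SVP (with p functions on hydrogen) in a conductor-like polarizable continuum model of water stands at 21.6 kcal/mol above the minimum at the reactant end of the path; C6-C5 is 2.74 Å long (bond order 0.06). Counted across the whole step, the calculation arrives at a reaction energy that comes to 20.4 kcal/mol in electronic energy between the minima at the two ends of the path at B3LYP-D3(BJ)/ma-def2-SVP (with p functions on hydrogen) in a conductor-like polarizable continuum model of water.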